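The forecaster thought first of a four-membered ring coming apart across two opposite bonds. That much can be read from the drawing. The reactant `N[CH:2]1[CH2:9][O:7][CH:8]1O` is a ring of four atoms, C2, C9, O7 and C8. C2 bears the amino group, C8 bears the hydroxyl group, and C9 is a methylene. The products are `O[CH:8]=[O:7]` and `N[CH:2]=[CH2:9]`. C8-C2 breaks and C9-O7 breaks. C2-C9 rises to a double bond and C8-O7 rises to a double bond. No hydrogen changes its place.

What did the forecaster make of the substituents? The forecaster reasoned that positive character would develop at C8 as C8-C2 stretched, and that the lone pairs of two oxygen atoms would ease it. It reasoned that the amino group on C2 would push electron density into the growing double bond and would help O7 leave C9 with its electrons. The forecaster argued that a four-centre path with no such help would be very costly, and that the two groups should reduce that cost. It thought that the relief from opening the ring would still fall short of making the step easy, since two sigma bonds would be given up for two pi bonds. On the lengths, the forecaster expected C8-C2 to be the more stretched of the two, since C8 should be the best supported cationic centre. It expected C9-O7 to start from a shorter value and to stretch somewhat less. The forecaster judged that both bonds would stand roughly midway between their two ends and that the new pi bonds would be only partly made, so the transition state should be central.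

What has to be known before any of this can be weighed? The geometry comes before everything else. At the saddle point the reacting atoms form a ring of four atoms, and the structure has a single imaginary frequency of 1063i cm-1. How long is the carbon-carbon bond to begin with? The optimised minimum has a C8-C2 distance of 1.57 Å at the reactant end of the path. At the top of the path the calculation finds a C8-C2 distance of 1.87 Å at the transition state. On this length, the forecast of 2.15 Å for C8-C2 came out 0.28 Å too long.

The same two questions go to the carbon-oxygen bond. It starts from a C9-O7 distance of 1.44 Å at the reactant end of the path. The saddle point shows a C9-O7 distance of 2.05 Å at the transition state. The forecast of 2.05 Å for C9-O7 came out exactly right, which counts as a hit. The guess that C8-C2 would be the more stretched of the two did not hold, since C9-O7 has stretched further.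

A length alone does not say how much of a bond remains, and for that a definition is needed: by bond order is meant the Wiberg bond order in the IAO basis, by charge the IAO charge, at B3LYP-D3(BJ)/def2-SVP. The two bonds that are being given up come out with a bond order of 0.49 for C8-C2 at the transition state and a bond order of 0.34 for C9-O7. The two ring bonds that stay have a bond order of 1.25 for C2-C9 and a bond order of 1.23 for C8-O7. How much of the way is that? In the computed bond orders, C8-C2 has covered 47% of the way to its product bond order, and C9-O7 has covered 64% of the way to its product bond order. Over the pair, the two breaking bonds have made 56% of their change in bond order on average. Where on the path does that put the saddle point? The blind forecast that the transition state would be central holds: the transition state is central.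

Does the motion at the saddle point involve both bonds? In the normal-mode analysis, of the stretching of the two breaking bonds in the imaginary mode, C8-C2 makes up 61%. As for the course of the path, along the path the bonds change in one stage.

Where does the charge sit? On the ring oxygen there is a charge of -0.44 e on O7 at the reactant end of the path and a charge of -0.60 e on O7 at the transition state. The carbon that bears the hydroxyl group carries a charge of 0.26 e on C8 at the reactant end of the path and a charge of 0.37 e on C8 at the transition state.

What remains is the height, and an energy means nothing until its convention is fixed: barriers are counted from the minimum at the reactant end of the path; unless something else is named they are given in electronic energy, in the gas phase, at ωB97M-V/def2-TZVP//B3LYP-D3(BJ)/def2-SVP. Between the two ends, the step has a -15.8 kcal/mol reaction energy in electronic energy between the minima at the two ends of the path at ωB97M-V/def2-TZVP//B3LYP-D3(BJ)/def2-SVP in the gas phase. How much does the climb depend on the functional? The level of the geometry itself yields a barrier of 52.1 kcal/mol in electronic energy above the minimum at the reactant end of the path at B3LYP-D3(BJ)/def2-SVP in the gas phase. A second functional on the same structures returns a barrier of 55.2 kcal/mol in electronic energy above the minimum at the reactant end of the path at M06-2X/def2-TZVP//B3LYP-D3(BJ)/def2-SVP in the gas phase. The third evaluation comes to a barrier of 53.8 kcal/mol in electronic energy above the minimum at the reactant end of the path at ωB97M-V/def2-TZVP//B3LYP-D3(BJ)/def2-SVP in the gas phase. Against that figure, the blind forecast of 45.0 kcal/mol for the barrier in electronic energy above the minimum at the reactant end of the path at ωB97M-V/def2-TZVP//B3LYP-D3(BJ)/def2-SVP in the gas phase came out 8.8 kcal/mol too low.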